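The alkyne `c1ccc([C:9]#[CH:1])nc1` carries a heteroaryl ring on C9, a six-membered ring with one nitrogen, attached through the ring carbon next to that nitrogen, and a hydrogen on C1. The partner `[CH:6]#[N+:2][NH-:8]` is the parent nitrile imine, a chain of three heavy atoms: C6 carries a hydrogen and a triple bond to N2, N2 bears the formal positive charge, and N8 carries a hydrogen and the formal negative charge. This chain bears no other group, so the heteroaryl ring is the one group beside the reacting atoms. The product is `c1ccc(-[c:9]2[nH:8][n:2][cH:6][cH:1]2)nc1`, a pyrazole, whose five-membered ring holds C9, N8, N2, C6 and C1. Three of these ring atoms, C6, N2 and N8, come from the nitrile imine and the other two, C1 and C9, from the alkyne, so the two ends of the chain, C6 and N8, are the atoms that reach the alkyne. The alkyne has two different ends, so two pairings are possible; the pairing drawn joins C6 to C1 and N8 to C9, which places the heteroaryl ring on the carbon next to N8. Both new bonds belong to the same step. No hydrogen moves: C6, C1 and N8 each hold theirs in the product. The formal charges are gone in the product, and the two triple bonds of the reactants, C6-N2 and C1-C9, are ring bonds there. The heteroaryl ring stands on C9 in the product as it does in the alkyne.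

Each number in a solvent rests on single points at the gas-phase geometries, in electronic energy at B3LYP-D3(BJ)/def2-SVP, and is set against the gas phase; the barrier is counted from the complex of the two partners; up to 0.5 kcal/mol counts as about the same. The structure at issue is the saddle point on the path to the pyrazole, where the five reacting atoms form a ring. The calculation gives this cycloaddition a barrier of 14.0 kcal/mol in the gas phase. In the pyrazole, N2 stands between N8 and C6, and C1 stands between C6 and C9. The conductor-like model raises the barrier by 0.9 kcal/mol in acetonitrile and raises it by 0.5 kcal/mol in toluene: the second counts as about the same as in the gas phase. The nitrogen of the heteroaryl ring lies outside the atoms that react. SMD raises the barrier by 0.8 kcal/mol in acetonitrile and raises it by 0.6 kcal/mol in toluene. Which of the two continuum models is used, the conductor-like one or SMD, moves the barrier by no more than 0.5 kcal/mol for either solvent. The charges are IAO charges. The labelled atoms are the carbon C6, the central nitrogen N2 and the end nitrogen N8 of the nitrile imine and the alkyne carbons C1 and C9, and at them the new bonds C6-C1 and N8-C9 form, while the bonds C6-N2, N2-N8 and C1-C9 change their order. At the transition state the labelled atoms bear 0.21 e less charge, signs aside, than at the reactant end of the path. Take 100 steps computed alike whose labelled atoms bear over 0.10 e less charge, signs aside, at the transition state: acetonitrile in the conductor-like model lowers the barrier in 30 of them, leaves it about the same in 35 and raises it in 35; this step is among the 35 with the higher barrier; in SMD acetonitrile raises this step's barrier.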